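The forecaster's opening thought on seeing `CC[N:3]=[N+:2]=[N-:9].COC(=O)O[CH:4]=[C:1](C)C>>CC[N:3]1[N:2]=[N:9][C:1](C)(C)[C@H:4]1OC(=O)OC` was of the oxygen on C4 and of what its lone pair should do to C1. As drawn, from left to right, this step is a 1,3-dipolar cycloaddition of an azide to an alkene. Partner A is `CC[N:3]=[N+:2]=[N-:9]`, which bears N2, N3 and N9, and partner B is `COC(=O)O[CH:4]=[C:1](C)C`, which bears C1 and C4. In the azide, N3 carries the ethyl group and N9 is the terminal nitrogen, with N2 between them. In the alkene, C4 carries a hydrogen and the oxygen of the methyl carbonate group, and C1 carries two methyl groups. In the drawn product N3-C4 and N9-C1 are new bonds, and they close a five-membered ring of N3, N2, N9, C1 and C4.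

That lone pair was thought to raise the electron density at C1. The forecaster reasoned that C1 should then engage the electrophilic terminal nitrogen N9. On the height of the barrier, several considerations were expected to come together. The forecaster judged the azide a modest dipole and expected an orbital gap to the alkene that would not be small. The forecaster thought the carbonate oxygen a weaker donor than an ether oxygen because the carbonyl would pull on it. The two methyl groups on C1 were thought to stand in the way of the bond to N9. The forecaster reasoned that bringing two molecules together should also cost entropy. It concluded that these factors should all bear on the free-energy barrier, and it committed to a figure. The forecaster expected N9-C1 to be the shorter of the two new bonds at the transition state because that pairing should be the stronger. The forecaster pictured the azide as bent only partway and the alkene as short of full pyramidalization, and it expected a central transition state.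

Now to the calculation. Unless the sentence names something else, read every energy as free energy (low modes after Grimme, 1 atm) at ωB97M-V/def2-TZVP on geometries from B3LYP-D3(BJ)/def2-SVP in the gas phase and every barrier as measured from the separated molecules. The path runs in one stage. For the electronic climb to the saddle point, the calculation gives a 13.1 kcal/mol barrier at B3LYP-D3(BJ)/def2-SVP in the gas phase, in electronic energy, above the separated molecules. In terms of distortion and interaction, the 23.3 kcal/mol of electronic energy to distort partner A, the 9.9 kcal/mol of electronic energy to distort partner B and the electronic interaction energy of -20.1 kcal/mol between them add up to the barrier of 13.1 kcal/mol in electronic energy above the separated molecules at B3LYP-D3(BJ)/def2-SVP in the gas phase. Of the two distortions, the electronic distortion energy of partner B at B3LYP-D3(BJ)/def2-SVP in the gas phase, 9.9 kcal/mol, is smaller than that of partner A, 23.3 kcal/mol. For the free energy, the computed path arrives at a 35.4 kcal/mol barrier at ωB97M-V/def2-TZVP//B3LYP-D3(BJ)/def2-SVP in the gas phase, in free energy (low modes after Grimme, 1 atm), above the separated molecules. The blind forecast of 30.0 kcal/mol for the barrier in free energy (low modes after Grimme, 1 atm) above the separated molecules at ωB97M-V/def2-TZVP//B3LYP-D3(BJ)/def2-SVP in the gas phase proved 5.4 kcal/mol too low. Over the whole step there is a reaction energy of -17.7 kcal/mol at ωB97M-V/def2-TZVP//B3LYP-D3(BJ)/def2-SVP in the gas phase, in free energy (low modes after Grimme, 1 atm), between the separate, relaxed molecules of the two sides.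

Next come the geometry of the saddle point and the two new bonds. The optimised structure has N3-C4 measuring 2.17 Å at the transition state. The forecast of 2.35 Å for N3-C4 proved 0.18 Å too long. Across the forming ring stands N9-C1 measuring 2.11 Å. The forecast of 2.15 Å for N9-C1 proved 0.04 Å too long, which counts as a hit. The path ends with N3-C4 measuring 1.43 Å at the product end of the path and N9-C1 measuring 1.50 Å.

How far has the electronic structure moved at the saddle point? By bond order is meant the Wiberg bond order in the IAO basis, by charge the IAO charge, at B3LYP-D3(BJ)/def2-SVP. Between the two molecules, partner A has taken up 0.09 e of charge at the transition state, and partner B has given up 0.09 e of charge at the transition state. The bonds inherited from the azide and the alkene show an N3-N2 bond order of 1.43 at the transition state, a C4-C1 bond order of 1.45 and an N2-N9 bond order of 2.05. The new bonds show an N3-C4 bond order of 0.31 and an N9-C1 bond order of 0.36. On the scale from reactants to product, N3-C4 stands at 30% of its change in bond order, and N9-C1 stands at 38% of its change in bond order. Across the pair, the two forming bonds have made 34% of their change in bond order on average. The blind forecast that the transition state would be central does not hold: the saddle point is early.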